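Read from `CC[N:5]=[N+:6]=[N-:7].CCCC[C:1]#[CH:8]>>CCCC[c:1]1[n:5](CC)[n:6][n:7][cH:8]1`, the bonds to be made are N5-C1 and N7-C8, and no bond between two atoms is gone on the product side. The step drawn here, read from left to right, is a 1,3-dipolar cycloaddition of an azide to an alkyne. The left side holds two molecules. One of them, `CC[N:5]=[N+:6]=[N-:7]`, is ethyl azide: a chain of three nitrogens, N5, N6 and N7, with an ethyl group on N5, a formal positive charge on N6 and a formal negative charge on N7, and with N5-N6 and N6-N7 drawn as double bonds. The other, `[CH:8]#[C:1]CCCC`, is a terminal alkyne: C1 and C8 share a triple bond, C1 carries an unbranched butyl chain and C8 carries a hydrogen. The right side holds one molecule, `CCCC[c:1]1[cH:8][n:7][n:6][n:5]1CC`, with no formal charges, in which the three nitrogens and the two alkyne carbons make up a five-membered triazole ring. The new bond N5-C1 joins the nitrogen that bears the ethyl group to the carbon that bears the butyl chain. The new bond N7-C8 joins the terminal nitrogen to the carbon that bears the hydrogen. N5-N6, N6-N7 and C1-C8 stand as ring bonds of the product. Both levels are run on one set of geometries, from B3LYP-D3(BJ)/def2-SVP; a reaction energy is the difference between the separate, relaxed molecules of the two sides; the energies are electronic, in the gas phase. The reaction energy of this step is -75.0 kcal/mol at B3LYP-D3(BJ)/def2-SVP, -66.9 kcal/mol at B3LYP-D3(BJ)/def2-TZVP: a shift of +8.1 kcal/mol. In this class, with 427 steps counted, the shift has its median at +8.2 kcal/mol; +7.1 kcal/mol to +9.3 kcal/mol holds eight of ten; this step, one of those counted, lies inside that span. On a further step of the class, the reaction energy at B3LYP-D3(BJ)/def2-TZVP is estimated as the one at B3LYP-D3(BJ)/def2-SVP plus 8.2 kcal/mol; the margin is 1.1 kcal/mol, as far as that span reaches from the median; the margin is on the shift between the two levels alone, not on how accurate either level is. Worked on this step, -75.0 kcal/mol plus 8.2 kcal/mol makes -66.8 kcal/mol; the calculation at B3LYP-D3(BJ)/def2-TZVP has -66.9 kcal/mol; 0.1 kcal/mol apart, inside the margin.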